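`C[C:7](=[C:8]=[O:9])[CH2:2][O:6]N`

Notes to self, structures first: next to the reacting atoms there is a methyl group on C7 and an amino group on O6: `C[C:7](=[C:8]=[O:9])[CH2:2][O:6]N>>C[C:7]([C:8](=[O:9])[O:6]N)=[CH2:2]`. Sorted by what happens to the bonds, this step stands with steps that start from one molecule, from two public data sets, recomputed at one level, in which likewise a carbon-oxygen bond forms, a carbon-oxygen bond breaks, a carbon-carbon single bond becomes a double bond and a carbon-carbon double bond becomes a single bond. The sorting looks at the changing bonds and at which of them share an atom, at nothing beyond in the molecule; the members hold up to 10 non-hydrogen atoms.

The reactant is a ketene. C7 and C8 share a double bond, C8 and O9 share another, and C8 carries just these two neighbours. Beside the methyl group, C7 bears the methylene carbon C2, with its two hydrogens. C2 holds O6 by a single bond, and O6 sits between C2 and the nitrogen of the amino group. In the drawing O6 is linked to C8 through C2 and C7, three bonds apart.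

In this one step O6 trades C2 for C8: C2-O6 breaks and O6-C8 forms. C7-C8 drops to a single bond and C2-C7 rises to a double bond. At the saddle point C2, C7, C8 and O6 form a ring of four atoms, and O9 lies outside it.

New in the product are a double bond to the methylene end C2 and an ester group on C7, where C8 bears O9 and O6.

The two barriers are taken from the minimum at the reactant end of the path; one level serves throughout, B3LYP-D3(BJ)/def2-SVP in the gas phase, for geometries and harmonic frequencies too; in this class one molecule passes through the saddle point. No vibration is ever at rest; what all of them keep at absolute zero is the zero-point energy, and its change enters the barrier. -1.6 kcal/mol: that is the correction of this step, whose barrier is 43.4 kcal/mol in electronic energy and 41.8 kcal/mol with zero-point energy. -2.5 kcal/mol is the median correction over 284 of the class's steps, and -3.2 kcal/mol to -1.6 kcal/mol holds four in five of them; the step told here lies at the upper end of that range. With 2.5 kcal/mol taken off, the electronic barrier met the barrier with zero-point energy within 0.9 kcal/mol in at least four of five counted steps; the same serves for a further step of the class. Here: 40.9 kcal/mol with the median correction, 41.8 kcal/mol by the calculation: 0.9 kcal/mol apart, inside the margin.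

How often such an estimate holds was counted on some computed cases of the class; for further cases it may hold less often.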